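Question: follow the cycloaddition of `C=CCN=[N+]=[N-]` and `C#CC(F)(F)F` to `C=CCn1cc(C(F)(F)F)nn1` along its path and say where the transition state lies, how high it is, and how the two new bonds stand at chosen points.

Start at the reactant end, where all bonds are still as drawn. The labelled reaction is `C=CC[N:5]=[N+:9]=[N-:7].FC(F)(F)[C:1]#[CH:6]>>C=CC[n:5]1[n:9][n:7][c:1](C(F)(F)F)[cH:6]1`. In the azide `C=CC[N:5]=[N+:9]=[N-:7]`, N5 carries the allyl group, N9 is the central nitrogen with the formal positive charge, and N7 is the terminal nitrogen with the formal negative charge. In the alkyne `FC(F)(F)[C:1]#[CH:6]`, C1 carries the trifluoromethyl group and C6 carries the hydrogen. The product is a ring of five atoms, made up of N5, N9, N7, C1 and C6. To close it, N5-C6 forms and N7-C1 forms. The allyl nitrogen thus ends up next to the ring carbon that holds the hydrogen, and the trifluoromethyl group sits on the carbon next to N7. The triple bond C6-C1 is drawn as a ring double bond in the product, and the allyl double bond takes no part.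

Three things are open. How far apart are the ends of the two partners where the bond changes set in, and what is the energy there? Where on the path does the transition state come, and how high is it? Does one of the two new bonds stand further along than the other at the saddle point?

Two conventions are needed for what comes next. For the energies, the level is B3LYP-D3(BJ)/def2-SVP in the gas phase and the energies are given in electronic energy, unless something else is named; a barrier is counted from the complex of the two partners. For the bonds, bond orders are Wiberg bond orders in the IAO basis and charges are IAO charges.

The place to look at now is the pair of gaps between N5 and C6 and between N7 and C1, near the start of the stretch: at 2% of the stretch of the path in which the bonds change the electronic energy at B3LYP-D3(BJ)/def2-SVP in the gas phase is 10.1 kcal/mol above the complex of the two partners, with N5-C6 at 2.43 Å (bond order 0.09), N7-C1 at 2.57 Å (0.06).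

Next comes the top of the path. In the calculation, the transition state comes at 30% of the stretch of the path in which the bonds change, and judged by how far the bond changes have come, the transition state is early. What about the two new bonds there? As for these, at the transition state, N5-C6 and N7-C1 are about equally far along. On the shape of the profile, the path has a single stage.

How high is the saddle point? The optimised structures give a 15.5 kcal/mol barrier in electronic energy above the complex of the two partners at B3LYP-D3(BJ)/def2-SVP in the gas phase. A second energy evaluation on the same geometries yields a 19.0 kcal/mol barrier in electronic energy above the complex of the two partners at ωB97M-V/def2-TZVP//B3LYP-D3(BJ)/def2-SVP in the gas phase.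

Beyond the saddle point, the same two contacts and the energy are what to look at on the product side: at 76% of the stretch of the path in which the bonds change the electronic energy at B3LYP-D3(BJ)/def2-SVP in the gas phase is 23.6 kcal/mol below the complex of the two partners, with N5-C6 at 1.63 Å (bond order 0.96), N7-C1 at 1.71 Å (0.93).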